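Question: how high is the barrier for the addition of `CC[C:8](C)=[N+:1]=[N-:4]` to `[CH2:7]=[CH:5]C=O` in the given orientation, and what does its transition state look like?

The forecaster could see the two drawn molecules, the product `CC[C@:8]1(C)[N:1]=[N:4][CH2:7][C@@H:5]1C=O`, the list of bonds that change, and the method and medium; it could see no number of the calculation. What anyone reads off the drawings comes next. Partner A is `CC[C:8](C)=[N+:1]=[N-:4]`, which bears N1, N4 and C8, and partner B is `[CH2:7]=[CH:5]C=O`, which bears C5 and C7. C8 carries an ethyl and a methyl group, C5 carries the aldehyde group, and C7 is a methylene end. C8-C5 forms and N4-C7 forms, so a ring closes. The drawn product ring has five members and keeps a nitrogen-nitrogen double bond inside it.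

The forecaster reasoned that the carbon end of the three-atom unit would be its nucleophilic end, and that the alkyl groups would add to this. It thought that the methylene end of the enal would be the electron-poor position. To the forecaster the orientation asked about was therefore the mismatched one, and it expected a barrier above that of the other orientation. It also expected the approach of the fully substituted carbon to the carbon with the aldehyde group to cost energy. The alkyl groups should, in the forecaster's view, take some of the barrier away again. For the geometry, the forecaster argued that neither pairing would have a dominant orbital match, so it expected two forming bonds of roughly balanced length. It expected the carbon-carbon contact to stay a bit longer than the nitrogen-carbon contact. The forecaster reasoned that both bonds would still be beyond their final lengths in a reaction that it thought exothermic, and it concluded that the saddle point would stand midway.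

Now the calculation, beginning with the geometry. The reacting atoms form a ring of five atoms at the saddle point, with the enal s-trans, and the path runs in one stage. The optimised structure has C8-C5 measuring 2.33 Å at the transition state. The forecast of 2.35 Å for C8-C5 is 0.02 Å longer than the calculated value and counts as a hit. The other new contact appears as N4-C7 measuring 2.09 Å. For this nitrogen-carbon distance, the forecast of 2.30 Å for N4-C7 is 0.21 Å longer than the calculated value. At the far end of the path the ring shows C8-C5 measuring 1.57 Å at the product end of the path and N4-C7 measuring 1.49 Å.

How far have the bonds come at the saddle point? A word on definitions: the bond orders are of Wiberg's kind, in the IAO basis and the charges are IAO charges, at B3LYP-D3(BJ)/def2-SVP. By that count, C8-C5 has made 31% of its change in bond order at the transition state, and N4-C7 has made 39% of its change in bond order. The two forming bonds have made 35% of their change in bond order on average. The blind forecast that the transition state would be central does not hold: the saddle point is early.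

How does charge move between the two molecules? The frontier orbitals say that the gap from the HOMO of partner A to the LUMO of partner B at B3LYP-D3(BJ)/def2-SVP, 3.4 eV, is smaller than the gap from the HOMO of partner B to the LUMO of partner A at B3LYP-D3(BJ)/def2-SVP, 6.1 eV. In the population analysis, partner A has given up 0.18 e of charge at the transition state.

The energies remain. As a convention, unless something else is named, an energy here is an electronic energy at ωB97M-V/def2-TZVP on geometries from B3LYP-D3(BJ)/def2-SVP in the gas phase, and a barrier is counted from the complex of the two partners. The end points of the path are linked by a -32.9 kcal/mol reaction energy in electronic energy between the minima at the two ends of the path at ωB97M-V/def2-TZVP//B3LYP-D3(BJ)/def2-SVP in the gas phase. Splitting the climb from the separated molecules into its parts, the 18.3 kcal/mol of electronic energy to distort partner A, the 7.1 kcal/mol of electronic energy to distort partner B and the electronic interaction energy of -22.3 kcal/mol between them add up to the barrier of 3.1 kcal/mol in electronic energy above the separated molecules at B3LYP-D3(BJ)/def2-SVP in the gas phase. From the complex, the calculation finds a barrier in electronic energy above the complex of the two partners at ωB97M-V/def2-TZVP//B3LYP-D3(BJ)/def2-SVP in the gas phase that comes to 12.5 kcal/mol. The blind forecast of 11.0 kcal/mol for the barrier in electronic energy above the complex of the two partners at ωB97M-V/def2-TZVP//B3LYP-D3(BJ)/def2-SVP in the gas phase lies 1.5 kcal/mol under the calculated value and counts as a hit.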